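The forecaster could see the two reactants, `O[CH2:2][OH:4]` and `C=C[C:1](N)=[O:7]`, the single product `C=C[C:1](N)([O:7][CH2:2]O)[OH:4]`, and the list of bonds that change. It could not see any geometry, any bond order or any energy of the saddle point. From the drawn structures alone the changes are these. O4-C1 forms and C2-O7 forms. C2-O4 breaks. C1-O7 drops to a single bond. The four labelled atoms C1, O4, C2 and O7 make up a ring of four atoms at the transition state, and no hydrogen changes its partner among the listed bonds. In the product C1 carries four single bonds, among them those to the amino group, to the vinyl group and to the hydroxyl group of O4.

The forecaster reasoned that a four-membered arrangement of this kind gives poor orbital overlap, so that the barrier should be very high. It thought that two features would soften this. The forecaster pictured the second hydroxyl group on C2 as a support for an oxocarbenium-like carbon, placed between a departing hydroxide-like O4 and the amide oxygen. The forecaster argued that the amino group on C1 would make O7 the stronger nucleophile, but that it would also make C1 the weaker electrophile. The forecaster assumed that attraction between the two partners would lower the transition state somewhat. For the geometry the forecaster expected long partial bonds on both sides of C2. C2-O4 should be strongly stretched, and C2-O7 should be partly formed but still removed from its final length. The forecaster judged that the product should lie above the reactants, and it reasoned that the transition state should therefore sit toward the product side.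

The RGD1 data set gives the saddle point and the energies: electronic energies at B3LYP-D3/TZVP in the gas phase, each side as the set optimised it, each molecule on its own. Ours, on the set's geometries, are the bond orders (Wiberg, IAO basis) and the IAO charges, at B3LYP-D3(BJ)/def2-SVP. The set assigned the saddle point to this reaction with a trained classifier, and it reports no path followed from it at a DFT level.

The geometry at C2 comes before the energies. The optimised saddle point has C2-O7 measuring 2.21 Å at the transition state. For this forming bond, the forecast of 1.85 Å for C2-O7 is 0.36 Å shorter than the calculated value. The breaking bond at the same carbon appears as C2-O4 measuring 2.34 Å. The forecast of 2.00 Å for C2-O4 is 0.34 Å shorter than the calculated value. The third contact of the ring is O4-C1 measuring 1.59 Å, and the bond orders give O4-C1 with a bond order of 0.69 beside C1-O7 with a bond order of 1.19.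

How far has each bond come? At carbon C2, C2-O4 has made 78% of its change in bond order, and C2-O7 has made 30% of its change in bond order. At carbon C1, O4-C1 has made 75% of its change in bond order. Over the whole ring, the three forming and breaking bonds have made 61% of their change in bond order on average. On the position of the saddle point: the blind forecast that the transition state would be late holds: the saddle point is late.

The energies remain. The two sides of the reaction differ by a reaction energy of 8.0 kcal/mol. The back reaction has a reverse barrier above the product that comes to 60.3 kcal/mol. In the forward direction the calculation gives a 68.3 kcal/mol barrier above the separate reactants. As to its height, the blind forecast of 60.0 kcal/mol for the barrier lies 8.3 kcal/mol under the calculated value.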